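Note to self, the reaction as drawn: `COC(=O)[N-:6]/[N+:9](C)=[N:7]/C.C[CH:8]=[CH2:5]>>COC(=O)[N:6]1[N:9](C)[N:7](C)[CH2:5][C@@H:8]1C`.

The forecaster reasoned that the ester group on N6 would pull electron density away and leave N6 the less nucleophilic end of the nitrogen chain. It reasoned that N7 with only its methyl would be the readier end. It judged C5 to be the more accessible carbon of the alkene. The forecaster pictured N6-C8 as a bond from a deactivated nitrogen to the methyl-bearing carbon. It expected N7-C5 to be the shorter forming bond at the transition state and N6-C8 the longer one.

For the height of the barrier, the forecaster reasoned that propene would bring no strongly withdrawing or donating group to the pairing. It thought the ester group would also damp the reactivity of the nitrogen chain. It judged that the barrier should lie above the small ones of matched pairs and stay below anything prohibitive. The forecaster argued that closing the ring would release considerable energy. It concluded that the transition state should come while the new bonds were still long, which would make it early.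

Now the calculation, starting again from the drawing.

The step drawn here, read from left to right, is a 1,3-dipolar cycloaddition of an azimine to an alkene.

Partner A is `C/[N:7]=[N+:9](\C)[N-:6]C(=O)OC`, which bears N6, N7 and N9, and partner B is `[CH2:5]=[CH:8]C`, which bears C5 and C8.

N9 is the middle nitrogen and carries a methyl. N7 carries a methyl too, and N6 carries the ester group. C8 bears the methyl of propene, and C5 is the methylene end. N7-C5 is a new bond, and N6-C8 is the other. The product as drawn holds a five-membered ring. The saddle point studied here is the exo one.

It carries a single imaginary frequency of 338i cm-1, and along the path the bonds change in one stage. Take the bond at C5: the optimised structure has N7-C5 measuring 2.12 Å at the transition state. The forecast of 2.10 Å for N7-C5 is 0.02 Å shorter than the calculated value and counts as a hit. Now the bond at C8, where the saddle point has N6-C8 measuring 2.16 Å. The forecast of 2.30 Å for N6-C8 is 0.14 Å longer than the calculated value and counts as a hit. For scale, the path ends with N7-C5 measuring 1.46 Å at the product end of the path and N6-C8 measuring 1.48 Å.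

How far have the bonds come? Convention first: charges are IAO charges and bond orders are Wiberg bond orders in the IAO basis, at B3LYP-D3(BJ)/def2-SVP. The saddle point holds N7-C5 with a bond order of 0.39 at the transition state and N6-C8 with a bond order of 0.33. The two bonds drawn double in the reactants stand at N7-N9 with a bond order of 1.34 and C5-C8 with a bond order of 1.50. The two forming bonds have made 37% of their change in bond order on average. The blind forecast that the transition state would be early holds: the saddle point is early.

Next, the flow of charge between the molecules: partner B has given up 0.08 e of charge at the transition state, and partner A has taken up 0.08 e of charge at the transition state. On the frontier orbitals, the gap from the HOMO of partner B to the LUMO of partner A at B3LYP-D3(BJ)/def2-SVP, 5.0 eV, is smaller than the gap from the HOMO of partner A to the LUMO of partner B at B3LYP-D3(BJ)/def2-SVP, 6.9 eV.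

Energies last. Convention again: unless something else is named, an energy here is an electronic energy with zero-point energy at PBE0-D3(BJ)/def2-TZVP on geometries from B3LYP-D3(BJ)/def2-SVP in the gas phase, and a barrier is counted from the separated molecules. The step as a whole comes with a reaction energy of -36.0 kcal/mol in electronic energy with zero-point energy between the separate, relaxed molecules of the two sides at PBE0-D3(BJ)/def2-TZVP//B3LYP-D3(BJ)/def2-SVP in the gas phase. For the climb to the saddle point, the calculation gives a barrier of 10.0 kcal/mol in electronic energy with zero-point energy above the separated molecules at PBE0-D3(BJ)/def2-TZVP//B3LYP-D3(BJ)/def2-SVP in the gas phase. The blind forecast of 20.0 kcal/mol for the barrier in electronic energy with zero-point energy above the separated molecules at PBE0-D3(BJ)/def2-TZVP//B3LYP-D3(BJ)/def2-SVP in the gas phase lies 10.0 kcal/mol over the calculated value.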